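The starting structure, `C[S@@:5](=O)[O:1][CH2:4][C:2]#[C:6]c1ccc(Cl)cc1`, carries a methyl group and one oxo oxygen on sulfur S5. A second oxygen, O1, links S5 to the methylene carbon C4. C4 stands on the alkyne carbon C2, and the far alkyne carbon C6 bears the para-chlorophenyl ring. The step as drawn is `C[S@@:5](=O)[O:1][CH2:4][C:2]#[C:6]c1ccc(Cl)cc1>>C[S@@:5](=O)(=[O:1])[C:6](c1ccc(Cl)cc1)=[C:2]=[CH2:4]`. The step drawn here, read from left to right, is a [2,3] rearrangement of a propargyl sulfinate to an allenyl sulfone. Reading the two sides against each other, C6-S5 forms and C4-O1 breaks. C2-C4 rises to a double bond, O1-S5 rises to a double bond, and C6-C2 drops to a double bond. The reacting atoms form a ring of five atoms at the transition state.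

From the structures alone, the forecaster reasoned that bond making and bond breaking in one cyclic array should ease the barrier. It thought that closing the ring should still cost something, since the alkyne would have to bend at C2 and C6. The chlorophenyl ring was thought to lower the barrier slightly through conjugation. For the overall energy, the forecaster reasoned that a second strong sulfur-oxygen double bond and a sulfur-carbon bond should bring a gain. It expected the allene to give back part of that gain. The forecaster concluded that the step should run clearly downhill.

For the energies that follow, barriers are counted from the reactant at its lowest located minimum; unless something else is named they are given in electronic energy, in the gas phase, at ωB97M-V/def2-TZVP//B3LYP-D3(BJ)/def2-SVP. The climb to the saddle point comes out as a barrier in electronic energy above the reactant at its lowest located minimum at ωB97M-V/def2-TZVP//B3LYP-D3(BJ)/def2-SVP in the gas phase that comes to 28.5 kcal/mol. The blind forecast of 27.0 kcal/mol for the barrier in electronic energy above the reactant at its lowest located minimum at ωB97M-V/def2-TZVP//B3LYP-D3(BJ)/def2-SVP in the gas phase was 1.5 kcal/mol too low, which counts as a hit.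

This figure is one of several that describe the same saddle point. Zero-point energy is the vibrational energy that a structure retains even in its lowest vibrational state. With that term included, the calculation arrives at a barrier in electronic energy with zero-point energy above the reactant at its lowest located minimum at ωB97M-V/def2-TZVP//B3LYP-D3(BJ)/def2-SVP in the gas phase that comes to 27.7 kcal/mol. The enthalpy entry is a barrier in enthalpy above the reactant at its lowest located minimum at ωB97M-V/def2-TZVP//B3LYP-D3(BJ)/def2-SVP in the gas phase that comes to 27.1 kcal/mol. The harmonic treatment then yields a barrier in free energy (harmonic, 1 atm) above the reactant at its lowest located minimum at ωB97M-V/def2-TZVP//B3LYP-D3(BJ)/def2-SVP in the gas phase that comes to 30.1 kcal/mol. In the other standard state it yields a barrier in free energy (harmonic, 1 M) above the reactant at its lowest located minimum at ωB97M-V/def2-TZVP//B3LYP-D3(BJ)/def2-SVP in the gas phase that comes to 30.1 kcal/mol. The treatment of low modes gives a barrier in free energy (low modes after Grimme, 1 M) above the reactant at its lowest located minimum at ωB97M-V/def2-TZVP//B3LYP-D3(BJ)/def2-SVP in the gas phase that comes to 28.8 kcal/mol.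

The functional and basis set can be varied in turn. With the saddle point and the minima on both sides kept as optimised at B3LYP-D3(BJ)/def2-SVP, the barrier in electronic energy above the reactant at its lowest located minimum in the gas phase comes to 33.9 kcal/mol at B3LYP-D3(BJ)/def2-SVP, 28.2 kcal/mol at B3LYP-D3(BJ)/def2-TZVP, 29.6 kcal/mol at PBE0-D3(BJ)/def2-SVP, 28.9 kcal/mol at ωB97X-D/def2-TZVP and 28.5 kcal/mol at ωB97M-V/def2-TZVP.

Continuum solvent comes last. Going from the gas phase to a conductor-like polarizable continuum model of acetonitrile at B3LYP-D3(BJ)/def2-SVP, in electronic energy, lowers the barrier, counted from the reactant at its lowest located minimum, by 2.7 kcal/mol. Turning to toluene, going from the gas phase to a conductor-like polarizable continuum model of toluene at B3LYP-D3(BJ)/def2-SVP, in electronic energy, lowers the barrier, counted from the reactant at its lowest located minimum, by 1.4 kcal/mol.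

The path ends with a reaction energy in electronic energy between the minima at the two ends of the path at ωB97M-V/def2-TZVP//B3LYP-D3(BJ)/def2-SVP in the gas phase that comes to -13.0 kcal/mol. The step has a reaction energy in electronic energy between the separate, relaxed molecules of the two sides at ωB97M-V/def2-TZVP//B3LYP-D3(BJ)/def2-SVP in the gas phase that comes to -10.8 kcal/mol. The blind forecast of -20.0 kcal/mol for the reaction energy in electronic energy between the separate, relaxed molecules of the two sides at ωB97M-V/def2-TZVP//B3LYP-D3(BJ)/def2-SVP in the gas phase was 9.2 kcal/mol too low.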